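I start with what is drawn. The diene is `[CH2:7]=[CH:6][C:3](=[CH2:9])C`. Its methyl group sits on C3, an inner carbon, and the two ends C7 and C9 are plain methylene carbons. The other molecule is `CO/[CH:8]=[CH:2]/C#N`. Its double bond C8-C2 carries a methoxy group on C8 and a cyano group on C2, on opposite sides.

Now the bonds. C7-C8 forms. C9-C2 forms. C6-C3 rises to a double bond. C7-C6 drops to a single bond, C3-C9 drops to a single bond, and C8-C2 drops to a single bond. The product `CO[C@H]1CC=C(C)C[C@@H]1C#N` is a cyclohexene. At the saddle point the reacting atoms form a ring of six, and the shape is exo.

How high should the climb be? The forecaster reasoned that the methyl group would make the diene a somewhat better giver of electrons. It reasoned that the cyano group would activate the alkene, while the methoxy group would feed electrons into the same double bond and undo part of that help. The forecaster thought this through-conjugation would also stabilise the starting alkene. It therefore expected a barrier somewhat above that of a plain cyano alkene with this diene. For the reaction energy, the forecaster expected a strong release from turning two pi bonds into two sigma bonds. It thought the lost conjugation of the alkene would trim that release.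

I need a convention before any energy: what follows is electronic energy at ωB97M-V/def2-TZVP on geometries from B3LYP-D3(BJ)/def2-SVP in the gas phase wherever nothing else is named, with each barrier counted from the separated molecules. For this saddle point I find a barrier in electronic energy above the separated molecules at ωB97M-V/def2-TZVP//B3LYP-D3(BJ)/def2-SVP in the gas phase that comes to 27.2 kcal/mol. On the height of the climb, the blind forecast of 23.0 kcal/mol for the barrier in electronic energy above the separated molecules at ωB97M-V/def2-TZVP//B3LYP-D3(BJ)/def2-SVP in the gas phase was 4.2 kcal/mol too low. The blind forecast of -35.0 kcal/mol for the reaction energy in electronic energy between the separate, relaxed molecules of the two sides at ωB97M-V/def2-TZVP//B3LYP-D3(BJ)/def2-SVP in the gas phase was 6.5 kcal/mol too high.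

That is one meaning of the barrier. I go on through the other kinds of energy. Zero-point energy comes next: going from electronic energy to electronic energy with zero-point energy at B3LYP-D3(BJ)/def2-SVP in the gas phase raises the barrier, counted from the separated molecules, by 1.1 kcal/mol. Then the thermal terms: going from electronic energy to enthalpy at B3LYP-D3(BJ)/def2-SVP in the gas phase moves the barrier, counted from the separated molecules, by 0.5 kcal/mol, which counts as about the same.

The free energy of activation is the free energy of the saddle point minus that of the starting molecules, with the entropy term at the given temperature included. The step to it is worth stating on its own: going from electronic energy to free energy (harmonic, 1 atm) at B3LYP-D3(BJ)/def2-SVP in the gas phase raises the barrier, counted from the separated molecules, by 13.6 kcal/mol. With the low modes treated differently, the calculation has a barrier in free energy (low modes after Grimme, 1 atm) above the separated molecules at ωB97M-V/def2-TZVP//B3LYP-D3(BJ)/def2-SVP in the gas phase that comes to 41.6 kcal/mol. Last, I change the standard state of the harmonic value and arrive at a barrier in free energy (harmonic, 1 M) above the separated molecules at ωB97M-V/def2-TZVP//B3LYP-D3(BJ)/def2-SVP in the gas phase that comes to 38.9 kcal/mol.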